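`C[C:1]#[N+:8][CH2-:4].C/[N:6]=[CH:7]/CC(F)(F)F`

The bonds to be made are C1-C7 and C4-N6, and nothing has to be broken outright, in the reaction `C[C:1]#[N+:8][CH2-:4].C/[N:6]=[CH:7]/CC(F)(F)F>>C[C:1]1=[N:8][CH2:4][N:6](C)[C@@H:7]1CC(F)(F)F`. The step drawn here, read from left to right, is a 1,3-dipolar cycloaddition of a nitrile ylide to an imine. The ylide is a chain of three heavy atoms, C1, N8 and C4. C1 carries a methyl group and is triply bonded to N8, which bears the formal positive charge. C4 is a methylene end, singly bonded to N8, and it bears the formal negative charge. The imine has its double bond between N6 and C7. N6 carries a methyl group, and C7 carries one hydrogen and a trifluoroethyl group. C1 is the ylide end that bonds to C7, and C4 is the end that bonds to N6. The product is a new ring of five members, and it carries no formal charges. The triple bond at C1 is a double bond to N8 in this ring, and C7-N6 drops to a single bond. C7 is now a stereocentre as drawn, and C4 is a ring methylene between the two nitrogen atoms. On geometries from B3LYP-D3(BJ)/def2-SVP throughout: electronic energies in the gas phase, with barriers from the separated molecules. +2.4 kcal/mol: by so much this step's barrier moves from B3LYP-D3(BJ)/def2-SVP, 2.8 kcal/mol, to ωB97M-V/def2-TZVP, 5.2 kcal/mol. Over 30 steps of the class, computed alike, that change has a median of +2.3 kcal/mol; its middle eight tenths run from +1.9 kcal/mol to +2.9 kcal/mol: this step lies inside that span. The barrier at ωB97M-V/def2-TZVP of a next step computed alike is estimated by its barrier at B3LYP-D3(BJ)/def2-SVP with the class's median added, give or take 0.6 kcal/mol: in the class itself that held for eight of ten or more of the steps. This step's own barriers, 2.8 kcal/mol at B3LYP-D3(BJ)/def2-SVP and 5.2 kcal/mol at ωB97M-V/def2-TZVP, differ by 2.4 kcal/mol; the sum with the median, 5.1 kcal/mol, is 0.1 kcal/mol off, within the allowance. This step is itself among the 30 steps counted.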